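`C/[N+:8]([CH2-:1])=[CH:2]\C#N.C[C:5](C#N)=[CH2:6]`

Two reactions differ in one group: the alkene partner carries a cyano group on C5 in `[CH2:6]=[C:5](C)C#N` and a formyl group on C5 in `C=C(C)C=O`. The other partner, `[CH2-:1]/[N+:8](C)=[CH:2]/C#N`, enters both reactions unchanged, with its own cyano group on C2 and a methylene end at C1. The cyano member is the reaction `C/[N+:8]([CH2-:1])=[CH:2]\C#N.C[C:5](C#N)=[CH2:6]>>C[N:8]1[CH2:1][CH2:6][C@@:5](C)(C#N)[C@H:2]1C#N`; the formyl member ends in `C[N:8]1[CH2:1][CH2:6][C@@:5](C)(C=O)[C@H:2]1C#N`. Each product holds a five-membered ring. Two bonds form, C2-C5 and C1-C6, and C5-C6 and C2-N8 each drop to a single bond. The varied group sits directly on a reacting atom: C5 gains the new bond to C2, and its neighbour C6 gains the bond to C1. How high is the barrier with each group, and what happens to each new bond at the transition state?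

Barriers are counted from the separated molecules; unless something else is named they are given in electronic energy, in the gas phase, at ωB97M-V/def2-TZVP//B3LYP-D3(BJ)/def2-SVP. In the calculation, going from the formyl member to the cyano member raises the barrier in electronic energy above the separated molecules at ωB97M-V/def2-TZVP//B3LYP-D3(BJ)/def2-SVP in the gas phase by 2.4 kcal/mol, from -2.2 kcal/mol to 0.2 kcal/mol.

The transition states carry these shapes: endo for the cyano member, and endo for the formyl member, whose carbonyl group is turned s-cis to the reacting C5-C6 double bond. The varied group stands on C5. The bond to ask about next is C2-C5. Bond orders are Wiberg bond orders in the IAO basis, at B3LYP-D3(BJ)/def2-SVP. In the optimised structures, C2-C5 at the transition state of the formyl member, 2.73 Å, is longer than that bond at the transition state of the cyano member, 2.63 Å. In bond order, the share of its change in bond order that C2-C5 has made at the transition state of the formyl member, 10%, is smaller than that at the transition state of the cyano member, 19%. C6 carries two hydrogens and no group, and C1-C6 is the other new bond. For this bond, C1-C6 at the transition state of the cyano member, 2.30 Å, is shorter than that bond at the transition state of the formyl member, 2.34 Å, and the share of its change in bond order that C1-C6 has made at the transition state of the formyl member, 24%, is smaller than that at the transition state of the cyano member, 32%. How far along the path do the two saddle points stand? The transition state is early in both members.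

Where does the step end, once the ring has closed? The reaction energy in electronic energy between the separate, relaxed molecules of the two sides at ωB97M-V/def2-TZVP//B3LYP-D3(BJ)/def2-SVP in the gas phase for the formyl member, -59.4 kcal/mol, is higher than that for the cyano member, -60.9 kcal/mol. A second pair of barriers stands beside the first: the barrier in electronic energy above the separated molecules at B3LYP-D3(BJ)/def2-SVP in the gas phase for the formyl member, -6.8 kcal/mol, is lower than that for the cyano member, -3.9 kcal/mol. Does the C2-C5 distance at the transition state go along with the barrier here? In this pair the lower barrier in electronic energy above the separated molecules at ωB97M-V/def2-TZVP//B3LYP-D3(BJ)/def2-SVP in the gas phase goes with the longer C2-C5 distance at the transition state.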